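`COC(OC)[C@@:7]1(C)[CH:2]=[CH:1][CH2:6]1`

Which of the bonds C7-C6, C7-C2, C1-C6 and C2-C1 have to change, and how, in `COC(OC)[C@@:7]1(C)[CH:2]=[CH:1][CH2:6]1>>COC(OC)/[C:7](C)=[CH:2]\[CH:1]=[CH2:6]`? The step drawn here, read from left to right, is an electrocyclic ring opening of a cyclobutene. Let us take the left side apart. You have in front of you a ring of four carbon atoms with one double bond in it. Walk round that ring and you meet C7, C2, C1 and C6, and then C7 again. C2 and C1 are the two carbons of the double bond, and each of them carries one hydrogen. C6 is a methylene carbon with two hydrogens. C7 carries no hydrogen at all: it is a quaternary ring carbon, and it is the stereocentre of the reactant.

What sits on C7? Beyond its two ring bonds it holds a methyl group and a dimethoxymethyl group, whose central carbon bears two methoxy groups and one hydrogen. C6, at the other end of C7-C6, bears hydrogens alone, and the same goes for C2 and C1.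

Now look at the right side. What do you see there? An open chain running C7, C2, C1, C6, with two double bonds in it. Reactant and product are isomers.

What has happened to each bond? C7-C6 breaks, and with that the ring is gone. C7-C2 rises to a double bond. C1-C6 rises to a double bond, which leaves C6 as a methylene end. C2-C1 drops to a single bond. You can count this on your fingers: one bond breaks, three bonds change their order, and no new bond joins two atoms that were apart.

And C7? It has stopped being a stereocentre. In its place you have a double bond with a drawn arrangement: the dimethoxymethyl group stands on the same side of C7-C2 as C1, and the methyl group stands on the opposite side. Both groups stay on C7 from left to right.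

A bond's progress is the share made of its change in Wiberg bond order from end to end of the path; the energies, electronic, in the gas phase, at B3LYP-D3(BJ)/def2-SVP, count from the minimum at the reactant end of the path. The step has a barrier of 32.9 kcal/mol and a reaction energy of -9.9 kcal/mol. The saddle point in numbers: C7-C6 2.18 Å (bond order 0.55). The 210 steps of its class, computed alike, have a median of 45% for how far the breaking bond has come at the saddle point, and eight of ten lie between 41% and 49%; here it is 47%: this step lies inside that span. Cut in two at their median reaction energy, -9.5 kcal/mol, these steps part so: the more downhill half has its saddle points at a median of 46%, the other half at 43%: in this class the two halves do not part clearly; this step is of the more downhill half. Three classes, computed alike and ordered by their median reaction energies, each with that median and, behind it, the median of how far the bonds have come at its saddle points: 145 steps of the kind a 1,3-dipolar cycloaddition of an azide to an alkyne: -66.6 kcal/mol, 22%; 43 steps of the kind a 4 pi electrocyclic ring closure of a pentadienyl cation: -19.5 kcal/mol, 29%; this step's own class, 210 steps: -9.5 kcal/mol, 45%.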